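The forecaster reasoned that the trifluoromethyl ketone would make this alkene a very strong acceptor. The drawing in front of it is `CC(C)(C)[N+:8](=[CH2:6])[O-:2].O=C(C(F)(F)F)[CH:1]=[CH2:3]>>CC(C)(C)[N:8]1[CH2:6][C@@H:1](C(=O)C(F)(F)F)[CH2:3][O:2]1`. As drawn, from left to right, this step is a 1,3-dipolar cycloaddition of a nitrone to an alkene. Partner A is `[CH2:6]=[N+:8]([O-:2])C(C)(C)C`, which bears O2, C6 and N8, and partner B is `[CH2:3]=[CH:1]C(=O)C(F)(F)F`, which bears C1 and C3.

Reading the drawing as any bench chemist would, partner A has a tert-butyl group on N8, a double bond from N8 to the methylene carbon C6, a positive charge on N8 and a negative charge on O2. Partner B has the methylene end C3 double-bonded to C1, and C1 carries the trifluoroacetyl group. The product is a five-membered ring of N8, C6, C1, C3 and O2, with the trifluoroacetyl group still on C1 and the tert-butyl group still on N8. Two bonds form, C6-C1 and O2-C3. C6-N8 drops to a single bond, and C1-C3 drops to a single bond.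

The forecaster mistook C6 for the most nucleophilic atom of the dipole, which in a nitrone is the oxygen. From that premise, the forecaster reasoned that C6 and the ketone next to C1 would make C6-C1 the shorter, more developed bond at the transition state. O2-C3 was expected to stay long and only partly formed. The forecaster concluded that one bond fairly formed and the other long would place the transition state early on the path. The strong acceptor was also expected to speed the reaction, and the forecaster pictured a barrier above the separated molecules to match.

Now to the calculation. A chemist looking at a new ring wants two distances: how close C6 has come to C1, and how close O2 has come to C3. The optimised saddle point has C6-C1 measuring 2.38 Å at the transition state. The forecast of 2.18 Å for C6-C1 was 0.20 Å too short. The finished ring has C6-C1 measuring 1.57 Å at the product end of the path. The other new bond comes next, with O2-C3 measuring 1.80 Å at the transition state. The forecast of 2.45 Å for O2-C3 was 0.65 Å too long. In the product the calculation has O2-C3 measuring 1.44 Å at the product end of the path.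

Distance is one ruler, and bonding is another. The bond orders are of Wiberg's kind, in the IAO basis and the charges are IAO charges, at B3LYP-D3(BJ)/def2-SVP. The saddle point carries a bond order of 0.27 for C6-C1 at the transition state and a bond order of 0.56 for O2-C3. Inside the partners, the same structure has a bond order of 1.49 for C6-N8, a bond order of 1.32 for C1-C3 and a bond order of 1.13 for N8-O2. Set against the finished ring, C6-C1 has covered 28% of the way to its product bond order, and O2-C3 has covered 56% of the way to its product bond order. The two forming bonds have made 42% of their change in bond order on average. The blind forecast that the transition state would be early does not hold: the saddle point is central. At the transition state, O2-C3 is further along than C6-C1. On the shape of the path, the path runs in one stage.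

What crosses between the two molecules on the way up? Partner A has given up 0.19 e of charge at the transition state, and partner B has taken up 0.19 e of charge at the transition state. The atom-by-atom account starts at C6, with -0.25 e on C6 at the reactant end of the path and then -0.15 e on C6 at the transition state. O2 on the same partner has -0.50 e on O2 at the reactant end of the path and then -0.38 e on O2 at the transition state. On partner B, C1 has -0.22 e on C1 at the reactant end of the path and then -0.30 e on C1 at the transition state. C3 shows -0.17 e on C3 at the reactant end of the path and then -0.12 e on C3 at the transition state.

That leaves the question every synthetic chemist asks of a step: what does it cost, and what does it give back? Unless something else is named, barriers are counted from the separated molecules and given in electronic energy, in the gas phase, at ωB97M-V/def2-TZVP//B3LYP-D3(BJ)/def2-SVP. This step's numbers are for its exo transition state, which lies above the endo one. Getting the partners into shape has its price, and the calculation has an electronic distortion energy of partner A of 10.0 kcal/mol at B3LYP-D3(BJ)/def2-SVP in the gas phase. Partner B pays with an electronic distortion energy of partner B of 12.9 kcal/mol at B3LYP-D3(BJ)/def2-SVP in the gas phase. Opposite those two costs stands an electronic interaction energy of -24.8 kcal/mol between the two distorted partners at the transition state at B3LYP-D3(BJ)/def2-SVP in the gas phase. Between the two ends of the step lies a -29.9 kcal/mol reaction energy between the separate, relaxed molecules of the two sides, in electronic energy at ωB97M-V/def2-TZVP//B3LYP-D3(BJ)/def2-SVP in the gas phase.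

Last comes the climb itself. Starting from the pair already sitting in their complex, the step has a barrier that comes to 9.2 kcal/mol above the complex of the two partners, in electronic energy at ωB97M-V/def2-TZVP//B3LYP-D3(BJ)/def2-SVP in the gas phase. Starting from the two molecules apart, the step has a barrier that comes to 1.9 kcal/mol above the separated molecules, in electronic energy at ωB97M-V/def2-TZVP//B3LYP-D3(BJ)/def2-SVP in the gas phase. The blind forecast of 11.5 kcal/mol for the barrier in electronic energy above the separated molecules at ωB97M-V/def2-TZVP//B3LYP-D3(BJ)/def2-SVP in the gas phase was 9.6 kcal/mol too high.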